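Start with the drawing, here for the nitro member: `O=[N+]([O-])/[CH:9]=[CH:3]/[CH:4]=[CH2:7].O=C1OCC[C:2]1=[CH2:1]>>O=C1OCC[C@@:2]12[CH2:7][CH:4]=[CH:3][C@@H:9]([N+](=O)[O-])[CH2:1]2`. The diene is `O=[N+]([O-])/[CH:9]=[CH:3]/[CH:4]=[CH2:7]`, and the nitro group stands on C9, a terminal carbon of the four-carbon chain. C3 and C4 carry one hydrogen each, and C7, the other terminal carbon, carries two. The partner is the same in all five members: `O=C1OCC[C:2]1=[CH2:1]`. Its ring holds five atoms, one of them an oxygen. C2 sits in that ring beside the carbonyl carbon, and its double bond runs out of the ring to C1, a plain methylene end.

Two bonds form, C7-C2 and C9-C1, and the reacting atoms make a ring of six atoms at the transition state. In the same step C4-C3 rises to a double bond, C7-C4 drops to a single bond, C3-C9 drops to a single bond and C2-C1 drops to a single bond. The product is `O=C1OCC[C@@:2]12[CH2:7][CH:4]=[CH:3][C@@H:9]([N+](=O)[O-])[CH2:1]2`, where the new ring and the old one share C2.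

Only the group on C9 changes from member to member, so the change sits directly on a reacting atom, the carbon that takes up the new bond C9-C1. The methyl member starts from `[CH2:7]=[CH:4]/[CH:3]=[CH:9]/C`, the fluoro member from `[CH2:7]=[CH:4]/[CH:3]=[CH:9]/F`, the bromo member from `[CH2:7]=[CH:4]/[CH:3]=[CH:9]/Br` and the chloro member from `[CH2:7]=[CH:4]/[CH:3]=[CH:9]/Cl`. Sorted by the atom bound to C9, they make three sets: a nitrogen in the nitro member, a carbon in the methyl member, and a halogen in the fluoro, bromo and chloro members.

A chemist planning this reaction has three questions. How high is the barrier for each group on C9? What does each group do to the overall energy of the reaction? And how do the two new bonds stand at the transition state?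

Energies are given in electronic energy at ωB97M-V/def2-TZVP//B3LYP-D3(BJ)/def2-SVP in the gas phase and a barrier is counted from the separated molecules, unless something else is named. The members are compared by their endo transition states, and the exo ones are left out. In rising order of the barrier in electronic energy above the separated molecules at ωB97M-V/def2-TZVP//B3LYP-D3(BJ)/def2-SVP in the gas phase: the nitro member, 17.9 kcal/mol, and the fluoro member, 18.2 kcal/mol, and the bromo member, 18.4 kcal/mol, and the methyl member, 18.4 kcal/mol, and the chloro member, 18.6 kcal/mol, about the same. Across the five dienes the calculation has a range of 0.7 kcal/mol between the lowest and the highest value of the barrier in electronic energy above the separated molecules at ωB97M-V/def2-TZVP//B3LYP-D3(BJ)/def2-SVP in the gas phase in the series.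

Now the reaction energy of each member. For the nitro diene the calculation has a reaction energy for the nitro member of -47.6 kcal/mol in electronic energy between the separate, relaxed molecules of the two sides at ωB97M-V/def2-TZVP//B3LYP-D3(BJ)/def2-SVP in the gas phase. Next comes a reaction energy for the methyl member of -46.6 kcal/mol in electronic energy between the separate, relaxed molecules of the two sides at ωB97M-V/def2-TZVP//B3LYP-D3(BJ)/def2-SVP in the gas phase. Then there is a reaction energy for the fluoro member of -48.6 kcal/mol in electronic energy between the separate, relaxed molecules of the two sides at ωB97M-V/def2-TZVP//B3LYP-D3(BJ)/def2-SVP in the gas phase. Beside these stands a reaction energy for the bromo member of -49.0 kcal/mol in electronic energy between the separate, relaxed molecules of the two sides at ωB97M-V/def2-TZVP//B3LYP-D3(BJ)/def2-SVP in the gas phase. The remaining halogen gives a reaction energy for the chloro member of -48.2 kcal/mol in electronic energy between the separate, relaxed molecules of the two sides at ωB97M-V/def2-TZVP//B3LYP-D3(BJ)/def2-SVP in the gas phase.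

On to the geometry, and the two distances that matter at the saddle point. The optimised structures have 2.41 Å for C7-C2 and 2.13 Å for C9-C1 at the transition state of the nitro member, and 2.43 Å for C7-C2 and 2.12 Å for C9-C1 at the transition state of the methyl member. The halogen dienes have 2.46 Å for C7-C2 and 2.10 Å for C9-C1 at the transition state of the fluoro member, 2.42 Å for C7-C2 and 2.13 Å for C9-C1 at the transition state of the bromo member and 2.41 Å for C7-C2 and 2.13 Å for C9-C1 at the transition state of the chloro member.

Distances can be read alongside bond orders. Bond orders are Wiberg bond orders in the IAO basis, at B3LYP-D3(BJ)/def2-SVP. How far along is the reaction at this point? The transition state is early in all five members. And bond by bond? In the nitro case, C7-C2 has covered 29% of the way to its product bond order at the transition state of the nitro member, and C9-C1 has covered 41% of the way to its product bond order. With the methyl group on C9, C7-C2 has covered 28% of the way to its product bond order at the transition state of the methyl member, and C9-C1 has covered 43% of the way to its product bond order. With bromine, C7-C2 has covered 28% of the way to its product bond order at the transition state of the bromo member, and C9-C1 has covered 41% of the way to its product bond order. With chlorine, C7-C2 has covered 28% of the way to its product bond order at the transition state of the chloro member, and C9-C1 has covered 41% of the way to its product bond order. With fluorine, C7-C2 has covered 26% of the way to its product bond order at the transition state of the fluoro member, and C9-C1 has covered 41% of the way to its product bond order. For this diene the calculation also settles the order of the two bonds: C9-C1 is further along than C7-C2 at the transition state of the fluoro member.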